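`C[c:11]1[n:6][n:2][cH:10][n:8][n:3]1.CC(C)(C)[C:4]#[CH:9]>>CC(C)(C)[C:4]1=[CH:9][C@@:11]2(C)[N:6]=[N:2][C@@H:10]1[N:8]=[N:3]2`

`C[c:11]1[n:6][n:2][cH:10][n:8][n:3]1.C[Si](C)(C)C[C:4]#[CH:9]>>C[Si](C)(C)C[C:4]1=[CH:9][C@@:11]2(C)[N:6]=[N:2][C@@H:10]1[N:8]=[N:3]2`

Each of the two reactions drawn here, read from left to right, is a Diels-Alder reaction of an azine with an alkyne.

The single change between the two structures is the group on C4: a tert-butyl group in the tert-butyl member, a (trimethylsilyl)methyl group in the (trimethylsilyl)methyl member. In the tert-butyl member, C4 is bonded to a quaternary carbon carrying three methyl groups; in the (trimethylsilyl)methyl member, it is bonded to a methylene carbon carrying a trimethylsilyl group. The group thus sits directly on an atom that forms a new bond. C4 is the substituted end of a terminal alkyne, and C9, its other end, bears a hydrogen. The azine is the same in both members: a methyl tetrazine, a six-membered ring of four nitrogen atoms and two carbon atoms. C11 carries the methyl group and C10 a hydrogen, and the ring runs C11, N6, N2, C10, N8, N3. Two bonds form, C11-C9 and C10-C4, and no bond breaks as drawn. C11-N6, C11-N3, N2-C10 and N8-C10 drop to single bonds, while N6-N2 and N3-N8 rise to double bonds. C9-C4 is drawn as a double bond in the products. Each product is a bicyclic adduct with C11 and C10 as bridgeheads, linked by three two-atom bridges: C9-C4, N6-N2 and N3-N8.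

No structure is optimised anew for the other kind of energy: geometries and harmonic frequencies are those of B3LYP-D3(BJ)/def2-SVP; either member's barrier starts from the separated molecules; gaps of 1.0 kcal/mol or less are left uncalled; the level B3LYP-D3(BJ)/def2-SVP and the gas phase apply to every barrier here; for the free energies every molecule counts as an ideal gas at 1 atm and 298.15 K; at the saddle point the two molecules move as one: of two molecules' translation and rotation only one molecule's is left, and the free energy counts that loss where the electronic energy does not. In electronic energy one finds a barrier of 13.6 kcal/mol for the tert-butyl member and of 11.4 kcal/mol for the (trimethylsilyl)methyl member; the (trimethylsilyl)methyl member's is the lower by 2.2 kcal/mol. The barriers in free energy are 28.3 kcal/mol for the tert-butyl member and 28.8 kcal/mol for the (trimethylsilyl)methyl member; with 0.5 kcal/mol between the two, the barriers are too close to call. From electronic energy to free energy the tert-butyl member's barrier moves by +14.7 kcal/mol and the (trimethylsilyl)methyl member's by +17.4 kcal/mol; the gap between the two, counted as the (trimethylsilyl)methyl member's barrier less the tert-butyl member's, changes from -2.2 kcal/mol to +0.5 kcal/mol, by 2.7 kcal/mol. Over 100 counted pairs, made of 84 reactions of this class, a barrier's move has a median size of 13.5 kcal/mol, a gap's move one of 1.2 kcal/mol, and eight of ten gaps move by no more than 1.8 kcal/mol; of the 46 pairs with a called gap in electronic energy the order is the same in free energy for 28, the other way round for 1 and too close to call for 17; this pair is one of those counted. With a further pair of the class in view, the gap in free energy is usually found within 1.8 kcal/mol of the gap in electronic energy; a barrier by itself moves by 13.5 kcal/mol in the median, at least twice as far as a gap (1.2 kcal/mol); what is counted is what the change of the kind of energy does to a pair's gap, not the error of the harmonic treatment. With 2.7 kcal/mol, the move of this pair's gap lies beyond the allowance of 1.8 kcal/mol; the pair's order, called in electronic energy, comes too close to call in free energy.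

How often such an estimate holds was counted on some computed cases of the class; for further cases it may hold less often.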